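Start with what sits on the ring in `CO[C:1]1=[CH:7][C@@H:2]([SiH3:3])[CH:5]=[CH:8]1>>CO[C:1]1=[CH:8][C@H:5]([SiH3:3])[CH:2]=[CH:7]1`. You see a silyl group, with Si3 as its silicon, on C2, and C2 also carries one hydrogen. Beside C2 stand C5 and C7, each with one hydrogen and each part of a double bond: C5 is double-bonded to C8, and C7 to C1. C1 carries the methoxy group and is bonded to both C7 and C8.

How big is the ring? Count it as drawn and you reach five carbons, with two double bonds and one saturated carbon.

Now go to the right-hand side. What has changed there? Si3 stands on C5, so Si3-C5 forms and Si3-C2 breaks. The silyl group has passed to the neighbouring ring carbon.

What does that do to the double bonds? C5 now holds a hydrogen, the silicon and two ring carbons, so C5-C8 drops to a single bond. C2 has lost the silicon, so C2-C7 rises to a double bond. Walk on around the ring: C8-C1 rises to a double bond, and C1-C7 drops to a single bond. The ring still has two double bonds, now between C1 and C8 and between C2 and C7.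

And the groups that stay put? The methoxy group remains on C1, and C1 remains in a double bond, now to C8. Each ring hydrogen remains on its own carbon.

Set the plain structures side by side, `COC1=C[C@@H]([SiH3])C=C1` and `COC1=C[C@H]([SiH3])C=C1`. They carry the same groups in the same sequence around the ring and differ in the stereo mark at the silyl carbon: they are mirror images.

How high is the pass that Si3 has to cross?

Each number in a solvent rests on single points at the gas-phase geometries, in electronic energy at B3LYP-D3(BJ)/def2-SVP, and is set against the gas phase; the barrier is counted from the minimum at the reactant end of the path; up to 0.5 kcal/mol counts as about the same. In the calculation, Si3 faces on its way from C2 to C5 a barrier of 13.7 kcal/mol in the gas phase. For acetonitrile, the conductor-like model lowers the barrier by 0.1 kcal/mol; SMD lowers it by 0.2 kcal/mol: both count as about the same as in the gas phase. For toluene, the conductor-like model lowers the barrier by 0.1 kcal/mol; SMD lowers it by 0.1 kcal/mol: both count as about the same as in the gas phase. In the conductor-like model the barrier comes out about the same in acetonitrile and in toluene: 0.0 kcal/mol apart. The charges are IAO charges. The labelled atoms, as drawn, are the ring carbons C1, C2, C5, C7 and C8 and the silicon Si3; at them Si3-C5 forms, Si3-C2 breaks, C2-C7 and C8-C1 each rise to a double bond, and C5-C8 and C1-C7 each drop to a single bond. The labelled atoms bear about as much charge, whatever its sign, at the transition state as at the reactant end of the path. Of every 100 steps computed alike whose labelled atoms bear about as much charge, signs aside, at the transition state, acetonitrile in the conductor-like model lowers the barrier in 51, leaves it about the same in 33 and raises it in 16: this step is one of the 33 with about the same barrier; in SMD acetonitrile leaves this step's barrier about the same.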